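The forecaster thought at once of an insertion, and it pictured carbon monoxide wedging itself between a carbon and a nitrogen in a single three-centred event. The drawn structures set the frame. The reactants are `[C-:8]#[O+:4]` and `C=[C:7](C#N)[NH:6]N`, and the product is `C=[C:7](C#N)[C:8](=[O:4])[NH:6]N`. In the second reactant C7 carries a methylene end, a cyano group and the nitrogen N6, which itself bears a terminal amino group. In the product C8 stands between C7 and N6. C8-C7 forms, N6-C8 forms, and N6-C7 breaks, so the three reacting atoms make up a ring of three at the saddle point.

The forecaster reasoned that nothing in the structures would allow a cheap ionic alternative without a surrounding medium. It pictured the lone pair on N6 reaching toward C8 while the carbon of carbon monoxide leaned onto C7. The cyano group was thought to make C7 a reasonable place for the incoming carbon, and the forecaster thought that it would steady negative character at C7 as the nitrogen departs. The terminal amino group should, in the forecaster's view, make N6 somewhat keener to attack C8. The forecaster judged carbon monoxide to be a weak partner on both sides, and it reasoned that giving up a conjugated carbon-nitrogen bond in a tight triangle would be costly, so that the barrier should be high. The forecaster argued that the stable product would pull the transition state toward the reactant side, but it concluded that the amount of bond breaking would keep it central. For the lengths, the forecaster expected C8-C7 to be long, since it assumed that carbon monoxide would only be beginning to bind. The forecaster expected N6-C7 to be stretched well past its length in the reactant.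

Now the calculation, beginning with the geometry of the triangle. The saddle point shows 1.79 Å for C8-C7 and 1.70 Å for N6-C8 and 1.78 Å for N6-C7 at the transition state. On the two bonds to nitrogen: N6-C8 at the transition state, 1.70 Å, is shorter than N6-C7, 1.78 Å. How much bonding each edge of the triangle carries needs a definition: the bond orders are of Wiberg's kind, in the IAO basis and the charges are IAO charges, at B3LYP-D3(BJ)/def2-SVP on the data set's geometries. On the two bonds that C8 makes: the bond order of N6-C8 at the transition state, 0.70, is larger than that of C8-C7, 0.56. The bond being given up appears as N6-C7 with a bond order of 0.55 at the transition state, and the carbonyl bond as C8-O4 with a bond order of 1.96. On how far each of the three has come: C8-C7 has made 63% of its change in bond order, N6-C8 has made 58% of its change in bond order, and N6-C7 has made 51% of its change in bond order. For the set as a whole, the three forming and breaking bonds have made 57% of their change in bond order on average, and the calculation gives a synchronicity of 0.95 at the transition state. The charges on the triangle are a charge of 0.20 e on C8 at the transition state, a charge of 0.03 e on C7 and a charge of -0.17 e on N6.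

The question of cost comes next, and it needs a convention: energies are given in electronic energy at B3LYP-D3/TZVP in the gas phase, unless something else is named, and a barrier is counted from the separate reactants, each as the data set optimised it on its own. The RGD1 data set gives the energies, at B3LYP-D3/TZVP; ours, on the set's geometries, are the bond orders and charges, at B3LYP-D3(BJ)/def2-SVP; the set assigned the saddle point to this reaction with a trained classifier, and it reports no path followed from it at a DFT level. What is shown about the tie between this saddle point and its two sides is limited to what that statement says. For the forward direction the calculation gives a barrier in electronic energy at B3LYP-D3/TZVP in the gas phase (above the separate reactants, each as the data set optimised it on its own) that comes to 72.6 kcal/mol. Between the two sides it gives a reaction energy of -24.9 kcal/mol in electronic energy at B3LYP-D3/TZVP in the gas phase (between the molecules of the two sides, each as the data set optimised it on its own). For the way back it gives a reverse barrier of 97.6 kcal/mol in electronic energy at B3LYP-D3/TZVP in the gas phase (above the product as the data set optimised it on its own).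

The verdicts can be taken item by item. On the new carbon-carbon bond: the blind forecast of 1.95 Å for C8-C7 at the transition state was 0.16 Å too long. On the bond that breaks: the forecast of 1.75 Å for N6-C7 was 0.03 Å too short, which counts as a hit. On the position of the saddle point: the blind forecast that the transition state would be central holds: the saddle point is central. On the barrier: the blind forecast of 48.0 kcal/mol for the barrier in electronic energy at B3LYP-D3/TZVP in the gas phase (above the separate reactants, each as the data set optimised it on its own) was 24.6 kcal/mol too low.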